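`[CH:2]#[N+:3][CH2-:9].C/[CH:5]=[CH:7]\C(F)(F)F`

Two small molecules meet. One is a chain of three atoms: C2 bears one hydrogen and is triply bonded to N3, and N3 is joined to the methylene end C9. N3 carries the formal positive charge and C9 the formal negative charge. The other molecule has a double bond between C5 and C7; C5 bears a methyl group and C7 a trifluoromethyl group.

The reaction as drawn is `[CH:2]#[N+:3][CH2-:9].C/[CH:5]=[CH:7]\C(F)(F)F>>C[C@H:5]1[CH2:9][N:3]=[CH:2][C@H:7]1C(F)(F)F`.

The step drawn here, read from left to right, is a 1,3-dipolar cycloaddition of a nitrile ylide to an alkene.

The labels say which ends meet. C2 is joined to C7, the carbon with the trifluoromethyl group, and C9 is joined to C5, the carbon with the methyl group. Two bonds form, C2-C7 and C9-C5, while C7-C5 drops to a single bond and C2-N3 drops from a triple to a double bond. A five-membered ring closes, with the methyl group and the trifluoromethyl group on neighbouring ring carbons.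

The saddle point of this step and the minima on both sides were optimised at B3LYP-D3(BJ)/def2-SVP in gas phase. Every other level here is a single point on the structures from that optimisation. Two questions are open. How high is the barrier at the level of the optimisation, and what does each further level give for the same saddle point?

From here on, unless the sentence names something else, read every energy as electronic energy at B3LYP-D3(BJ)/def2-SVP in the gas phase and every barrier as measured from the separated molecules. The step has a barrier that comes to 1.8 kcal/mol above the separated molecules, in electronic energy at B3LYP-D3(BJ)/def2-SVP in the gas phase.

What happens when the count starts from the complex that the two molecules form on the way in? There the saddle point stands at a barrier that comes to 7.2 kcal/mol above the complex of the two partners, in electronic energy at B3LYP-D3(BJ)/def2-SVP in the gas phase. Counted from the complex of the two partners the barrier in electronic energy at B3LYP-D3(BJ)/def2-SVP in the gas phase is 5.4 kcal/mol higher than counted from the separated molecules. The depth of the complex is no sharp number here: in a double-zeta basis close partners borrow each other's basis functions, and that lowers both the complex and the transition state by a few kcal/mol against the separated molecules.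

And the energy of the whole step, from the two molecules to the ring? The step as a whole has a -71.7 kcal/mol reaction energy between the separate, relaxed molecules of the two sides, in electronic energy at B3LYP-D3(BJ)/def2-SVP in the gas phase.

Next in the order, the basis set is the one thing that changes. What does the saddle point come to there? The calculation now has a barrier that comes to 4.6 kcal/mol above the separated molecules, in electronic energy at B3LYP-D3(BJ)/def2-TZVP//B3LYP-D3(BJ)/def2-SVP in the gas phase. With B3LYP-D3(BJ)/def2-SVP as the reference, B3LYP-D3(BJ)/def2-TZVP//B3LYP-D3(BJ)/def2-SVP gives a barrier, counted from the separated molecules, that is 2.8 kcal/mol higher, in electronic energy in the gas phase. For the whole step this level gives a -65.4 kcal/mol reaction energy between the separate, relaxed molecules of the two sides, in electronic energy at B3LYP-D3(BJ)/def2-TZVP//B3LYP-D3(BJ)/def2-SVP in the gas phase.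

The remaining level keeps that basis set and changes the functional. What stands for the saddle point now? Here the step has a barrier that comes to 5.1 kcal/mol above the separated molecules, in electronic energy at ωB97M-V/def2-TZVP//B3LYP-D3(BJ)/def2-SVP in the gas phase. With B3LYP-D3(BJ)/def2-SVP as the reference, ωB97M-V/def2-TZVP//B3LYP-D3(BJ)/def2-SVP gives a barrier, counted from the separated molecules, that is 3.3 kcal/mol higher, in electronic energy in the gas phase. For the whole step the ring closes with a -76.9 kcal/mol reaction energy between the separate, relaxed molecules of the two sides, in electronic energy at ωB97M-V/def2-TZVP//B3LYP-D3(BJ)/def2-SVP in the gas phase.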